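`CC(C)[C:1]1=[C:4](C)[CH2:2][N:3]=[N:8][CH2:5]1`

An isopropyl group sits on C1 and a methyl group sits on C4. These two carbons share a double bond. Next to them stand two methylene carbons: C2 is joined to C4, and C5 is joined to C1. Neither C2 nor C5 carries a group, and each holds two hydrogens. C2 is bonded to N3, C5 is bonded to N8, and N3 is double-bonded to N8, which closes the ring. The molecule is a six-membered ring. Neither nitrogen bears a substituent.

The reaction as drawn is `CC(C)[C:1]1=[C:4](C)[CH2:2][N:3]=[N:8][CH2:5]1>>CC(C)[C:1]([C:4](C)=[CH2:2])=[CH2:5].[N:8]#[N:3]`.

As drawn, from left to right, this step is a retro-Diels-Alder loss of dinitrogen from a 3,6-dihydropyridazine to a diene.

Which bonds have to change? Two bonds break, C2-N3 and C5-N8. N3-N8 rises to a triple bond and leaves as `N#N`. Among the four ring carbons, C5-C1 rises to a double bond, C4-C2 rises to a double bond, and C1-C4 drops to a single bond. C1 keeps its isopropyl group and C4 keeps its methyl group in the diene `[CH2:2]=[C:4](C)[C:1](=[CH2:5])C(C)C`, whose two methylene ends are C5 and C2.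

What should happen along the way? From the structures one would expect a single cyclic motion of the ring's electrons, breaking both carbon-nitrogen bonds at once. The forecaster argued that the new triple bond and the conjugated diene would give an enormous driving force. It reasoned that so strong a descent should place the transition state early. The two carbon-nitrogen bonds should then be only modestly stretched there, and the nitrogen-nitrogen bond should be only slightly shortened.

And the substituents? The forecaster thought that the methyl group and the isopropyl group would act on the breaking bonds only indirectly. It judged the two groups to be electronically very similar, so that the two carbon-nitrogen bonds should lengthen in step. One smooth descent from the transition state would then be expected, with no intermediate plateau and no second event. The forecaster assumed that the developing triple bond would stabilise the transition state strongly, and that the alkyl groups would add little to the barrier.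

Two conventions are needed before the path can be followed. Unless something else is named, an energy here is an electronic energy at B3LYP-D3(BJ)/def2-SVP in the gas phase, and a barrier is counted from the minimum at the reactant end of the path. The charges are IAO charges and the bond orders are of Wiberg's kind, in the IAO basis.

The two carbon-nitrogen bonds are what to watch in the molecule. Where do they stand near the start of the stretch in which they change? 1% into the stretch of the path in which the bonds change, the electronic energy at B3LYP-D3(BJ)/def2-SVP in the gas phase stands at 3.5 kcal/mol above the minimum at the reactant end of the path; C5-N8 is 1.55 Å long (bond order 0.91), C2-N3 is 1.55 Å long (0.91).

Where does the top of the climb lie? The transition state lies at 29% of the stretch of the path in which the bonds change. The blind forecast that the transition state would be early holds: judged by how far the bond changes have come, the transition state is early. The same two bonds are the ones to look at on the summit. 29% into the stretch of the path in which the bonds change, the electronic energy at B3LYP-D3(BJ)/def2-SVP in the gas phase stands at 12.1 kcal/mol above the minimum at the reactant end of the path; C5-N8 is 1.83 Å long (bond order 0.59), C2-N3 is 1.85 Å long (0.57).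

How high is that summit? The calculation finds a barrier in electronic energy above the minimum at the reactant end of the path at B3LYP-D3(BJ)/def2-SVP in the gas phase that comes to 12.1 kcal/mol. Beside it stands a barrier in electronic energy above the minimum at the reactant end of the path at ωB97M-V/def2-TZVP//B3LYP-D3(BJ)/def2-SVP in the gas phase that comes to 15.1 kcal/mol. As for the height, the blind forecast of 27.0 kcal/mol for the barrier in electronic energy above the minimum at the reactant end of the path at B3LYP-D3(BJ)/def2-SVP in the gas phase was 14.9 kcal/mol too high.

In what order do the two carbon-nitrogen bonds change? C2-N3 and C5-N8 are about equally far along at the transition state. C2-N3 reaches half of its change at 35% of the stretch of the path in which the bonds change, and C5-N8 reaches half of its change at 36% of that stretch. The blind forecast that the two bonds would change together along the path holds: along the path C2-N3 and C5-N8 change together.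

How many stages does the path have? The forecast that the path would run in one stage holds: along the path the bonds change in one stage.

Beyond the summit, the two carbon-nitrogen bonds remain the thing to read, now on the descent. 77% into the stretch of the path in which the bonds change, the electronic energy at B3LYP-D3(BJ)/def2-SVP in the gas phase stands at 10.5 kcal/mol below the minimum at the reactant end of the path; C5-N8 is 2.32 Å long (bond order 0.11), C2-N3 is 2.33 Å long (0.10). At 77% of that stretch the path is not yet at its end: the energy there lies 19.7 kcal/mol above the minimum at the product end of the path. The whole step comes with a reaction energy in electronic energy between the minima at the two ends of the path at B3LYP-D3(BJ)/def2-SVP in the gas phase that comes to -30.2 kcal/mol. On the same geometries the more reliable ωB97M-V/def2-TZVP gives this step a reaction energy of -35.4 kcal/mol.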